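`O=C[C:6]([CH:4]=[CH2:3])=[CH2:1].C1CC[C:5](=[S:9])C1>>O=C[C:6]1=[CH:4][CH2:3][S:9][C:5]2(CCCC2)[CH2:1]1`

`C[C:6]([CH:4]=[CH2:3])=[CH2:1].C1CC[C:5](=[S:9])C1>>C[C:6]1=[CH:4][CH2:3][S:9][C:5]2(CCCC2)[CH2:1]1`

Read from left to right, both reactions drawn here are of one class: each is a hetero-Diels-Alder reaction of a diene with a thiocarbonyl compound.

Both reactions share one partner and one scheme of bond making. The thioketone in each is cyclopentanethione: a five-membered carbon ring with a sulfur atom doubly bonded to one ring carbon. In that partner the thiocarbonyl carbon is C5 and the sulfur is S9. The diene in each is a four-carbon chain, C1, C6, C4, C3, with double bonds between C1 and C6 and between C4 and C3, so C1 and C3 are its two ends. Two bonds form, C1-C5 and C3-S9. No bond breaks as drawn. C5-S9 drops to a single bond, C1-C6 drops to a single bond, C4-C3 drops to a single bond, and C6-C4 rises to a double bond. One group separates the two reactions, and it sits on C6: a formyl group in the formyl member, a methyl group in the methyl member. C6 takes part in neither new bond; it stands next to C1, which does. Each product is a six-membered ring holding one sulfur atom, and a cyclopentane ring shares one carbon with it. In the products the ring runs C1, C6, C4, C3, S9, C5; C5 is the shared carbon, and the group stays on C6, at one end of the ring double bond.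

Every barrier below is computed at B3LYP-D3(BJ)/def2-SVP in the gas phase; either member's barrier starts from the separated molecules; no structure is optimised anew for the other kind of energy: geometries and harmonic frequencies are those of B3LYP-D3(BJ)/def2-SVP; no lower barrier is named where the two lie within 1.0 kcal/mol; the free energies are for 298.15 K, each molecule taken as an ideal gas at 1 atm; from two separated molecules a barrier in free energy also counts the free motion that is lost when the two move as one at the saddle point, which the electronic energy leaves out.

In electronic energy one finds a barrier of 7.2 kcal/mol for the formyl member and of 9.9 kcal/mol for the methyl member; between the two lies a gap of 2.7 kcal/mol, the formyl member being the lower.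

In free energy the barrier is 21.4 kcal/mol for the formyl member and 23.3 kcal/mol for the methyl member; between the two lies a gap of 1.9 kcal/mol, the formyl member being the lower.

The barriers move by +14.2 kcal/mol for the formyl member and by +13.4 kcal/mol for the methyl member between electronic energy and free energy; the gap, the methyl member's barrier less the formyl member's, goes from +2.7 kcal/mol to +1.9 kcal/mol: a move of 0.8 kcal/mol.

Over 80 counted pairs, made of 107 reactions of this class, a single barrier moves by a median of 14.8 kcal/mol, the gap of a pair by a median of 0.2 kcal/mol, signs left aside; eight of ten gaps stay within 0.6 kcal/mol; of the 57 pairs with a called gap in electronic energy the order is the same in free energy for 54, the other way round for none and too close to call for 3; the class's count takes in this pair too.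

When a further pair of the class is taken up, what the gap is in electronic energy serves as the estimate in free energy, and eight of ten stay within 0.6 kcal/mol of that; a single barrier is another matter: its median move, 14.8 kcal/mol, is at least twice the gap's, 0.2 kcal/mol; the 0.6 kcal/mol comes from the spread of the gaps' moves and says nothing of the error of the harmonic treatment.

This pair's gap moves by 0.8 kcal/mol, beyond the allowance of 0.6 kcal/mol; and the order stands: the lower barrier is the formyl member's in electronic energy and in free energy.

How often such an estimate holds was counted on some computed cases of the class; for further cases it may hold less often.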